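I start with what is drawn. Two furans, ethyl `CC[c:5]1o[cH:7][cH:3][cH:2]1` and methoxy `CO[c:5]1o[cH:7][cH:3][cH:2]1`, each meet the same alkene, `N#C/[CH:1]=[CH:9]\C#N`. C1 and C9 each carry a cyano group. Two bonds form: C5-C1 and C7-C9. C1-C9 drops to a single bond and C2-C3 rises to a double bond. The one change sits on C5, an atom that gains a bond. C7, at the opposite side of the ring oxygen, carries a hydrogen in both members.

Now a forecast made from these structures alone. The forecaster reasoned that the furan would pass electron density to the alkene as the new bonds begin to form. The forecaster reasoned that a stronger donor on the ring would bring the barrier down. The forecaster judged the ethyl group a weak donor and the methoxy group a strong one. The forecaster expected the methoxy member to have the clearly lower barrier. The gap should reflect a strong donor against a weak one at a carbon forming a bond.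

The level is ωB97M-V/def2-TZVP//B3LYP-D3(BJ)/def2-SVP in the gas phase and the energies are given in electronic energy, unless something else is named; a barrier is counted from the separated molecules. On direction, the blind forecast that the methoxy member would have the lower barrier holds: the barrier in electronic energy above the separated molecules at ωB97M-V/def2-TZVP//B3LYP-D3(BJ)/def2-SVP in the gas phase for the methoxy member, 11.2 kcal/mol, is lower than that for the ethyl member, 12.3 kcal/mol. The blind forecast of 4.0 kcal/mol for the gap by which the methoxy member would lie below the other, both barriers taken in electronic energy above the separated molecules at ωB97M-V/def2-TZVP//B3LYP-D3(BJ)/def2-SVP in the gas phase, came out 2.9 kcal/mol too large. Going from the ethyl member to the methoxy member, the barrier in electronic energy above the separated molecules at ωB97M-V/def2-TZVP//B3LYP-D3(BJ)/def2-SVP in the gas phase of the methoxy member lies 1.1 kcal/mol below that of the ethyl member.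

Now I look inside the two transition states. Bond orders are Wiberg bond orders in the IAO basis and charges are IAO charges, at B3LYP-D3(BJ)/def2-SVP. The group stands on C5. My next question is C5-C1. The share of its change in bond order that C5-C1 has made at the transition state of the ethyl member, 47%, is larger than that at the transition state of the methoxy member, 34%. Then I turn to C7-C9, the new bond at the hydrogen-bearing carbon. The share of its change in bond order that C7-C9 has made at the transition state of the ethyl member, 50%, is smaller than that at the transition state of the methoxy member, 58%. I set the two new bonds against each other within each member. At the transition state of the ethyl member, C7-C9 and C5-C1 are about equally far along, and at the transition state of the methoxy member, C7-C9 is further along than C5-C1. Where on the path do the two stand? The transition state is central in both members.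

Where does each step end? The reaction energy in electronic energy between the separate, relaxed molecules of the two sides at ωB97M-V/def2-TZVP//B3LYP-D3(BJ)/def2-SVP in the gas phase for the methoxy member, -18.9 kcal/mol, is lower than that for the ethyl member, -17.0 kcal/mol. I read the barriers once more, at the level that gave the geometries. The barrier in electronic energy above the separated molecules at B3LYP-D3(BJ)/def2-SVP in the gas phase for the ethyl member, 10.8 kcal/mol, is higher than that for the methoxy member, 9.0 kcal/mol.

Now the charges, atom by atom. I begin with the carbon that carries the group. The charge on C5 at the transition state of the methoxy member, 0.41 e, is more positive than that at the transition state of the ethyl member, 0.23 e. I cross to the opposite side of the ring oxygen, and the charge on C7 at the transition state of the ethyl member, 0.08 e, and that at the transition state of the methoxy member, 0.06 e, are about the same. Then I move to the alkene. The charge on C9 at the transition state of the ethyl member, -0.19 e, is more negative than that at the transition state of the methoxy member, -0.16 e. Its partner carbon remains, the one bonding to C5. The charge on C1 at the transition state of the ethyl member, -0.20 e, is more positive than that at the transition state of the methoxy member, -0.26 e. Does the charge on C1 go with the barrier here?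

In this pair the lower barrier in electronic energy above the separated molecules at ωB97M-V/def2-TZVP//B3LYP-D3(BJ)/def2-SVP in the gas phase goes with the more negative charge on C1 at the transition state.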